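`Cl[B:2](Cl)[CH2:4]/[CH:9]=[CH:3]/C1CCC1`

Notes to self, starting from the drawing. B2 carries two chlorines and is bonded to the methylene carbon C4. C4 is joined to C9, and C9 is double-bonded to C3, which bears a hydrogen and the cyclobutyl ring.

The reaction as drawn: `Cl[B:2](Cl)[CH2:4]/[CH:9]=[CH:3]/C1CCC1>>Cl[B:2](Cl)[C@@H:3](C1CCC1)[CH:9]=[CH2:4]`. B2-C3 forms and B2-C4 breaks. C4-C9 rises to a double bond, and C9-C3 drops to a single bond. On the right-hand side boron and the cyclobutyl ring share C3, and C4 is a terminal methylene. The step drawn here, read from left to right, is a 1,3-borotropic shift of an allylboron compound.

The forecaster reasoned that the two chlorines would make boron a good electrophile, and it expected the empty orbital on boron to engage the alkene readily. The forecaster pictured a roughly symmetric bridged transition state with boron about equidistant from C3 and C4. The allyl fragment should be planar and delocalized there. Bond forming and bond breaking should then proceed together in one concerted event, so the path should run in a single stage. The forecaster thought the product would be slightly less stable than the reactant, with boron on the more substituted carbon. That bias should push the transition state a little toward the product side. The forecaster argued that the symmetry of the shift would keep it near the centre, and it concluded that the position would be central. The forecaster judged that the barrier would come from bending boron across the allyl unit.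

Now the calculation. Conventions for everything below: here the level is B3LYP-D3(BJ)/def2-SVP in the gas phase, energies are told in electronic energy and a barrier is measured from the minimum at the reactant end of the path, save where something else is named. Also, by bond order is meant the Wiberg bond order in the IAO basis.

Look at B2-C3 and B2-C4: at 3% of the stretch of the path in which the bonds change, the electronic energy at B3LYP-D3(BJ)/def2-SVP in the gas phase is 8.9 kcal/mol above the minimum at the reactant end of the path, with B2-C3 at 2.62 Å (bond order 0.11), B2-C4 at 1.57 Å (0.96).

Where does the transition state lie? The transition state lies at 62% of the stretch of the path in which the bonds change. The blind forecast that the transition state would be central holds: early or late is judged here by the bond orders: on average the two forming and breaking bonds have come 56% of their way at the transition state (early under 40%, late over 60%), which makes it central; the place on the way, in per cent of the stretch, is a second measure. At the transition state, B2-C3 is further along than B2-C4. For the two bonds on boron, B2-C3 has made half of its change by 53% of the stretch of the path in which the bonds change, and B2-C4 has made half of its change by 64% of that stretch.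

And do B2-C3 and B2-C4 change in step? The blind forecast that the two bonds would change together along the path has the numbers leaning against it: they put B2-C3 ahead of B2-C4, though not by enough on every measure for a firm call.

For the height of the transition state, the calculation offers a barrier of 20.9 kcal/mol at ωB97M-V/def2-TZVP//B3LYP-D3(BJ)/def2-SVP in the gas phase, in electronic energy, above the minimum at the reactant end of the path. Beside it stands a barrier of 23.8 kcal/mol at B3LYP-D3(BJ)/def2-SVP in the gas phase, in electronic energy, above the minimum at the reactant end of the path. The blind forecast of 22.0 kcal/mol for the barrier in electronic energy above the minimum at the reactant end of the path at B3LYP-D3(BJ)/def2-SVP in the gas phase lies 1.8 kcal/mol under the calculated value and counts as a hit.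

On the shape of the whole path, the blind forecast that the path would run in one stage holds: the path runs in one stage.

Further on, back at B2-C3 and B2-C4, at 74% of the stretch of the path in which the bonds change, the electronic energy at B3LYP-D3(BJ)/def2-SVP in the gas phase is 21.2 kcal/mol above the minimum at the reactant end of the path, with B2-C3 at 1.63 Å (bond order 0.81), B2-C4 at 2.12 Å (0.34). From the point at 74% of that stretch the energy has 18.9 kcal/mol yet to fall to the minimum at the product end of the path. The step comes with a reaction energy of 2.3 kcal/mol at B3LYP-D3(BJ)/def2-SVP in the gas phase, in electronic energy, between the minima at the two ends of the path.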